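The diene `C[c:1]1o[c:9](C)[cH:7][cH:3]1` is a ring of five atoms, four carbons and one oxygen. C1 and C9 each carry a methyl group and each is bonded to the ring oxygen, while C3 and C7 each carry one hydrogen and are bonded to each other. In the partner `CC/[CH:8]=[N:5]/C`, C8 carries an ethyl group and one hydrogen, and N5 carries a methyl group. Both ends of the diene are thus substituted carbons, and both ends of the carbon-nitrogen double bond bear an alkyl group.

The step as drawn is `C[c:1]1o[c:9](C)[cH:7][cH:3]1.CC/[CH:8]=[N:5]/C>>CC[C@H:8]1[C@:1]2(C)O[C@@:9](C)([CH:7]=[CH:3]2)[N:5]1C`. The step drawn here, read from left to right, is a hetero-Diels-Alder reaction of a diene with a heterodienophile. Two bonds form, C1-C8 and C9-N5, and the oxygen stays bonded to C1 and C9. C3-C7 rises to a double bond, while C1-C3, C7-C9 and C8-N5 each drop to a single bond. At the transition state the reacting atoms form a ring of six atoms, and its shape is endo.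

How high does this saddle point lie, and does its height stay one number when the kind of energy changes? The level is ωB97M-V/def2-TZVP//B3LYP-D3(BJ)/def2-SVP in the gas phase, the energies are given in electronic energy and a barrier is counted from the separated molecules, unless something else is named. On that footing the step has a barrier that comes to 30.8 kcal/mol in electronic energy above the separated molecules at ωB97M-V/def2-TZVP//B3LYP-D3(BJ)/def2-SVP in the gas phase.

Zero-point energy is the first correction, and it yields a barrier that comes to 32.3 kcal/mol in electronic energy with zero-point energy above the separated molecules at ωB97M-V/def2-TZVP//B3LYP-D3(BJ)/def2-SVP in the gas phase. The barrier, counted from the separated molecules, rises by 1.5 kcal/mol when electronic energy with zero-point energy takes the place of electronic energy at B3LYP-D3(BJ)/def2-SVP in the gas phase.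

The enthalpy of activation is the enthalpy of the transition state minus that of the reactants, each taken with its zero-point and thermal energy. For this step the enthalpy gives a barrier that comes to 31.4 kcal/mol in enthalpy above the separated molecules at ωB97M-V/def2-TZVP//B3LYP-D3(BJ)/def2-SVP in the gas phase. The barrier, counted from the separated molecules, moves by 0.6 kcal/mol when enthalpy takes the place of electronic energy at B3LYP-D3(BJ)/def2-SVP in the gas phase: the two values count as about the same.

Free energy is the next kind, and here the step shows a barrier that comes to 45.9 kcal/mol in free energy (harmonic, 1 atm) above the separated molecules at ωB97M-V/def2-TZVP//B3LYP-D3(BJ)/def2-SVP in the gas phase. The barrier, counted from the separated molecules, rises by 15.1 kcal/mol when free energy (harmonic, 1 atm) takes the place of electronic energy at B3LYP-D3(BJ)/def2-SVP in the gas phase. The treatment of low modes comes next, with a barrier that comes to 46.2 kcal/mol in free energy (low modes after Grimme, 1 atm) above the separated molecules at ωB97M-V/def2-TZVP//B3LYP-D3(BJ)/def2-SVP in the gas phase. The standard state remains as the final choice. The harmonic treatment then gives a barrier that comes to 44.0 kcal/mol in free energy (harmonic, 1 M) above the separated molecules at ωB97M-V/def2-TZVP//B3LYP-D3(BJ)/def2-SVP in the gas phase. The low-mode treatment gives a barrier that comes to 44.3 kcal/mol in free energy (low modes after Grimme, 1 M) above the separated molecules at ωB97M-V/def2-TZVP//B3LYP-D3(BJ)/def2-SVP in the gas phase.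

Where does the step lead? The path has a 6.9 kcal/mol reaction energy in electronic energy between the minima at the two ends of the path at B3LYP-D3(BJ)/def2-SVP in the gas phase. The same path has a 0.9 kcal/mol reaction energy in electronic energy between the minima at the two ends of the path at ωB97M-V/def2-TZVP//B3LYP-D3(BJ)/def2-SVP in the gas phase.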